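`C/[N:8]=[C:5](\C1OCCO1)[O:4][c:1]1ccccc1>>C[N:8]([C:5](C1OCCO1)=[O:4])[c:1]1ccccc1`

`CC/[C:5](=[N:8]\C)[O:4][c:1]1ccccc1>>CC[C:5]([N:8](C)[c:1]1ccccc1)=[O:4]`

The two reactions drawn here belong to one class: read from left to right, each is a Chapman rearrangement.

One group separates the two structures: the substituent on C5, a five-membered acetal ring in the 1,3-dioxolan-2-yl member and an open ethyl chain in the ethyl member. Each reactant is a phenyl imidate. C5 carries a double bond to N8 and a single bond to O4, N8 carries a methyl group, and O4 is bonded to the phenyl ring through its carbon C1. The atoms C1, O4, C5 and N8 make up a chain, with C1 at one end and N8 at the other. In both reactions the phenyl ring passes from oxygen to nitrogen: the bond C1-N8 forms and the bond C1-O4 breaks, in the same step. Within the chain, O4-C5 rises to a double bond and C5-N8 drops to a single bond. The varied group is bonded directly to C5, the central carbon of this rearrangement, which stays attached to both O4 and N8. In the 1,3-dioxolan-2-yl member, the atom bonded to C5 is the ring carbon lying between the two ring oxygens, and that ring stays intact. The products are tertiary amides, with O4 as the carbonyl oxygen on C5 and with methyl and phenyl on N8. The ethyl member gives a propanamide; the 1,3-dioxolan-2-yl member gives the amide that bears the acetal ring on C5.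

Either member's barrier starts from the reactant at its lowest located minimum; which barrier is the lower is said only for gaps over 1.0 kcal/mol; the energies at both levels rest on the geometries optimised at B3LYP-D3(BJ)/def2-SVP; the numbers compared are electronic energies in the gas phase.

For the 1,3-dioxolan-2-yl member the barrier at M06-2X/def2-TZVP is 44.9 kcal/mol, for the ethyl member it is 43.8 kcal/mol; between the two lies a gap of 1.1 kcal/mol, the ethyl member being the lower.

At ωB97M-V/def2-TZVP, the 1,3-dioxolan-2-yl member has a barrier of 42.0 kcal/mol and the ethyl member one of 40.9 kcal/mol; between the two lies a gap of 1.1 kcal/mol, the ethyl member being the lower.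

From M06-2X/def2-TZVP to ωB97M-V/def2-TZVP the 1,3-dioxolan-2-yl member's barrier moves by -2.9 kcal/mol and the ethyl member's by -2.9 kcal/mol; the gap, the ethyl member's barrier less the 1,3-dioxolan-2-yl member's, stays at -1.1 kcal/mol: no move, to the tenth.

For the 178 pairs counted in this class, which 132 reactions make up, the median size of a barrier's move is 3.0 kcal/mol, that of a gap's move 0.3 kcal/mol; 0.5 kcal/mol or less holds for eight of ten gaps; where the gap is called at M06-2X/def2-TZVP, in 97 pairs, the order holds at ωB97M-V/def2-TZVP in 88, turns in none and is too close to call in 9; this pair is one of those counted.

Should a further pair of this class come up, take the gap at M06-2X/def2-TZVP as the estimate of the gap at ωB97M-V/def2-TZVP, usually to within 0.5 kcal/mol; against a gap's 0.3 kcal/mol, a barrier's own median move is 3.0 kcal/mol: twice as much or more; none of these numbers says how accurate either level is.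

Here the gap moves by 0.0 kcal/mol and so lies within the 0.5 kcal/mol that eight of ten keep; and the order stands: the lower barrier is the ethyl member's at M06-2X/def2-TZVP and at ωB97M-V/def2-TZVP.

How often such an estimate holds was counted on some computed cases of the class; for further cases it may hold less often.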